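`COC(=O)[C@@:1]12C[C@](C)(C=O)[C@@H:6]([CH:9]=[N:5]1)[N:7]=[N:2]2`

Let us start with what hangs on the atoms that react. C1 carries the ester group and a methylene carbon, and it is bonded to N2 and N5. C6 stands next to the quaternary carbon with its methyl group and its aldehyde group, and it is bonded to N7 and C9. Between C1 and C6 runs a bridge of just two nitrogen atoms. Here is the step we have on the board: `COC(=O)[C@@:1]12C[C@](C)(C=O)[C@@H:6]([CH:9]=[N:5]1)[N:7]=[N:2]2>>COC(=O)[C:1]1=[N:5][CH:9]=[CH:6][C@@](C)(C=O)C1.[N:7]#[N:2]`.

The step drawn here, read from left to right, is a retro-Diels-Alder loss of dinitrogen from the bicyclic adduct of an azine and an alkene.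

Reading the drawing, we see two bonds break, C1-N2 and N7-C6, and N2-N7 rises to a triple bond in the departing dinitrogen. In the ring that stays behind, C1-N5 rises to a double bond, C9-N5 drops to a single bond and C6-C9 rises to a double bond. The product ring has six atoms.

Before we write any number, let us ask how high the climb ought to be from the structures alone. One would expect the ester on C1 to stabilise the developing unsaturation at that carbon. The forecaster reasoned that this ester and a ring already unsaturated should lower the barrier relative to a saturated frame. The forecaster also reasoned that the step should release a great deal of energy because two weak carbon-nitrogen bonds would be traded for a very strong nitrogen-nitrogen triple bond and a conjugated ring.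

Now for the energies. The level is ωB97M-V/def2-TZVP//B3LYP-D3(BJ)/def2-SVP in the gas phase and the energies are given in electronic energy, unless something else is named; a barrier is counted from the reactant at its lowest located minimum. For this saddle point the calculation arrives at a barrier of 9.5 kcal/mol in electronic energy above the reactant at its lowest located minimum at ωB97M-V/def2-TZVP//B3LYP-D3(BJ)/def2-SVP in the gas phase. As for the height of the climb, the blind forecast of 30.0 kcal/mol for the barrier in electronic energy above the reactant at its lowest located minimum at ωB97M-V/def2-TZVP//B3LYP-D3(BJ)/def2-SVP in the gas phase lies 20.5 kcal/mol over the calculated value.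

Next we ask how far that number moves when the geometries stay and the method changes. With the saddle point and the minima on both sides kept as optimised at B3LYP-D3(BJ)/def2-SVP, the barrier in electronic energy above the reactant at its lowest located minimum in the gas phase comes to 5.8 kcal/mol at B3LYP-D3(BJ)/def2-SVP, 5.6 kcal/mol at B3LYP-D3(BJ)/6-31G(d), 4.6 kcal/mol at B3LYP-D3(BJ)/def2-TZVP, 8.3 kcal/mol at PBE0-D3(BJ)/def2-TZVP and 9.5 kcal/mol at ωB97M-V/def2-TZVP. We can now take the methods one at a time, beginning with the two basis sets that keep the functional of the geometry. Set against B3LYP-D3(BJ)/def2-SVP, B3LYP-D3(BJ)/6-31G(d)//B3LYP-D3(BJ)/def2-SVP moves the barrier, counted from the reactant at its lowest located minimum, by 0.2 kcal/mol, which counts as about the same, both in electronic energy in the gas phase. Next on the board, set against B3LYP-D3(BJ)/def2-SVP, B3LYP-D3(BJ)/def2-TZVP//B3LYP-D3(BJ)/def2-SVP lowers the barrier, counted from the reactant at its lowest located minimum, by 1.2 kcal/mol, both in electronic energy in the gas phase. With the functional changed as well, set against B3LYP-D3(BJ)/def2-SVP, PBE0-D3(BJ)/def2-TZVP//B3LYP-D3(BJ)/def2-SVP raises the barrier, counted from the reactant at its lowest located minimum, by 2.5 kcal/mol, both in electronic energy in the gas phase.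

One last question remains for the barrier. Going from the gas phase to a conductor-like polarizable continuum model of acetonitrile at B3LYP-D3(BJ)/def2-SVP, in electronic energy, raises the barrier, counted from the reactant at its lowest located minimum, by 1.3 kcal/mol. Then going from the gas phase to the SMD (solvation model based on density) continuum model of acetonitrile at B3LYP-D3(BJ)/def2-SVP, in electronic energy, raises the barrier, counted from the reactant at its lowest located minimum, by 1.7 kcal/mol. After that, going from the gas phase to a conductor-like polarizable continuum model of toluene at B3LYP-D3(BJ)/def2-SVP, in electronic energy, moves the barrier, counted from the reactant at its lowest located minimum, by 0.7 kcal/mol, which counts as about the same. Then going from the gas phase to the SMD (solvation model based on density) continuum model of toluene at B3LYP-D3(BJ)/def2-SVP, in electronic energy, moves the barrier, counted from the reactant at its lowest located minimum, by 0.7 kcal/mol, which counts as about the same.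

Where does the step lead once the dinitrogen has gone? We start with a reaction energy in electronic energy between the minima at the two ends of the path at B3LYP-D3(BJ)/def2-SVP in the gas phase that comes to -39.2 kcal/mol. We go on to a reaction energy in electronic energy between the minima at the two ends of the path at ωB97M-V/def2-TZVP//B3LYP-D3(BJ)/def2-SVP in the gas phase that comes to -39.8 kcal/mol. We finish with a reaction energy in electronic energy between the separate, relaxed molecules of the two sides at ωB97M-V/def2-TZVP//B3LYP-D3(BJ)/def2-SVP in the gas phase that comes to -37.5 kcal/mol. The blind forecast of -40.0 kcal/mol for the reaction energy in electronic energy between the separate, relaxed molecules of the two sides at ωB97M-V/def2-TZVP//B3LYP-D3(BJ)/def2-SVP in the gas phase lies 2.5 kcal/mol under the calculated value.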